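The reactant `[H]/N=[C:3](\[N:9]=[N:5]\N)[C:7](C)(N)[CH3:2]` has a quaternary carbon, C7, at its centre. C7 bears an amino group, a methyl group, the methyl group made of C2 and its hydrogens, among them H2, and the imine carbon C3. C3 carries an imino nitrogen with its hydrogen and is joined to N9. N9 is doubly bonded to N5, and N5 ends in an amino group.

The products are `C[C:7](N)=[CH2:2]` and `N=[C:3]=[N:9][NH:5]N`. Read against the reactant, they show which bonds are involved. C7-C3 breaks, and this cuts the molecule into its two fragments. C2-H2 breaks, and N5-H2 forms, so H2 passes from carbon to nitrogen. C7-C2 rises to a double bond in the enamine fragment. C3-N9 rises to a double bond, and N9-N5 drops to a single bond in the other fragment.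

The atoms C7, C2, H2, N5, N9 and C3 can be counted round as a ring of six, and this is the shape of the transition state. What is open? Where do the atoms stand at the start of the stretch in which the bonds change, and what is the energy there? Where along that stretch does the transition state lie? Does the carbon-carbon cleavage go along with the hydrogen transfer, or do they come one after the other? How high is the barrier?

Two conventions are needed for what comes next. On the bonding side, the charges are IAO charges and the bond orders are of Wiberg's kind, in the IAO basis. On the energy side, what follows is electronic energy at B3LYP-D3(BJ)/def2-SVP in the gas phase wherever nothing else is named, with each barrier counted from the minimum at the reactant end of the path.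

The place to begin is the reactant end, with an eye on the distance from H2 to N5 and on the link between C7 and C3. The calculation gives that 1% into the stretch of the path in which the bonds change, the electronic energy at B3LYP-D3(BJ)/def2-SVP in the gas phase stands at 17.6 kcal/mol above the minimum at the reactant end of the path; N5-H2 is 1.99 Å long (bond order 0.04), C2-H2 is 1.09 Å long (0.92), C7-C3 is 1.65 Å long (0.86).

Now to the top of the path. There the same three bonds are to be read again, each against its length and bond order. According to the calculation, 69% into that stretch the energy stands at 53.0 kcal/mol; N5-H2 is 1.44 Å long (bond order 0.33), C2-H2 is 1.25 Å long (0.58), C7-C3 is 2.48 Å long (0.16).

Is this point the transition state? In the calculated path, the transition state comes at 69% of the stretch of the path in which the bonds change.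

Next comes the question of sequence between the cleavage of the skeleton and the arrival of H2 at nitrogen. The calculation finds that along the path C7-C3 changes before N5-H2.

The same question can be put for the bond that H2 leaves. Here the calculation finds that along the path C7-C3 changes before C2-H2.

What remains is the height of the climb. The path's own level yields a barrier of 53.0 kcal/mol in electronic energy above the minimum at the reactant end of the path at B3LYP-D3(BJ)/def2-SVP in the gas phase. A second calculation on the same geometries yields a barrier of 64.2 kcal/mol in electronic energy above the minimum at the reactant end of the path at ωB97M-V/def2-TZVP//B3LYP-D3(BJ)/def2-SVP in the gas phase.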